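`C[Si](C)(C)C[C:4]1=[CH:8][O:2][C:7]1(C)C`

Two methyl groups sit on C7, a single hydrogen sits on C8, and C4 carries a trimethylsilylmethyl group, which places the silicon atom one carbon away from C4. Oxygen O2 bridges C7 and C8, while C4 is bonded to both of these carbons. The reactant `CC1(C)OC=C1C[Si](C)(C)C` thus contains one four-membered ring, and that ring holds one oxygen atom. The reaction as drawn is `C[Si](C)(C)C[C:4]1=[CH:8][O:2][C:7]1(C)C>>C[Si](C)(C)C[C:4](=[C:7](C)C)[CH:8]=[O:2]`. The step drawn here, read from left to right, is a four-electron ring opening of a 2H-oxete. One bond is drawn as breaking, O2-C7, and no new sigma bond appears between atoms that were apart. The remaining changes are a shift of the double bond: in the product `C[C:7](C)=[C:4]([CH:8]=[O:2])C[Si](C)(C)C`, O2-C8 rises to a double bond, C4-C7 rises to a double bond, and C8-C4 drops to a single bond. The product therefore has an aldehyde group at C8 and two methyl groups on an alkene carbon. Several questions are open. How long is O2-C7 at the saddle point, and how far has that bond gone? What orders do the ring bonds around it have there? Does charge gather at either end of the breaking bond? Do the bonds change in one stage or in two? Bond orders are Wiberg bond orders in the IAO basis and charges are IAO charges, at B3LYP-D3(BJ)/def2-SVP. The calculation has O2-C7 at 1.49 Å at the reactant end of the path and O2-C7 at 2.06 Å at the transition state. The optimised saddle point carries a bond order of 0.44 for O2-C7, and O2-C7 has covered 54% of the way to its product bond order. Its other ring bonds show a bond order of 1.37 for O2-C8, a bond order of 1.17 for C4-C7 and a bond order of 1.50 for C8-C4. At the oxygen end of the breaking bond there is a charge of -0.40 e on O2 at the reactant end of the path and a charge of -0.47 e on O2 at the transition state. At the carbon end there is a charge of 0.26 e on C7 at the reactant end of the path and a charge of 0.26 e on C7 at the transition state. As for the course of the path, along the path the bonds change in one stage, and the saddle point is central. Two energies remain to be asked about: how high is the climb, and where does the step end? What follows is free energy (low modes after Grimme, 1 M) at ωB97M-V/def2-TZVP on geometries from B3LYP-D3(BJ)/def2-SVP in the gas phase wherever nothing else is named, with each barrier counted from the minimum at the reactant end of the path. The step has a barrier above the minimum at the reactant end of the path, in free energy (low modes after Grimme, 1 M) at ωB97M-V/def2-TZVP//B3LYP-D3(BJ)/def2-SVP in the gas phase that comes to 27.9 kcal/mol. It closes with a reaction energy of -19.6 kcal/mol between the minima at the two ends of the path, in free energy (low modes after Grimme, 1 M) at ωB97M-V/def2-TZVP//B3LYP-D3(BJ)/def2-SVP in the gas phase.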